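The groups at the reacting atoms can be read from the reaction as drawn: `C[N-:7][N+:4]#[C:6]C(F)(F)F.C[C:2](CO)=[CH2:1]>>C[N:7]1[N:4]=[C:6](C(F)(F)F)[CH2:1][C@:2]1(C)CO`. The step drawn here, read from left to right, is a 1,3-dipolar cycloaddition of a nitrile imine to an alkene. The left-hand species, the nitrile imine `C[N-:7][N+:4]#[C:6]C(F)(F)F`, offers three reacting atoms in a chain, N7, N4 and C6. N7 bears a methyl group and the formal negative charge. N4 bears the formal positive charge and is joined to C6 by a triple bond. C6 bears the trifluoromethyl group. Its partner is the alkene `[CH2:1]=[C:2](C)CO`, whose double bond joins C1 and C2. C1 is a methylene end with no substituent. C2 bears a methyl group and a hydroxymethyl group. The right-hand side holds a single molecule, `C[N:7]1[N:4]=[C:6](C(F)(F)F)[CH2:1][C@:2]1(C)CO`, with a ring of five atoms made up of N7, N4, C6, C1 and C2. Two bonds form: C6-C1 joins the methylene end of the alkene to the carbon bearing the trifluoromethyl group, and N7-C2 joins the methylated nitrogen to the substituted end of the alkene. No bond is drawn as broken outright. The C6-N4 triple bond is drawn as a double bond in the product, and C1-C2 drops to a single bond. The product carries no formal charges, and C2 is drawn as a stereocentre with one configuration. Geometries, harmonic frequencies and energies are all computed at B3LYP-D3(BJ)/def2-SVP in the gas phase; throughout this class two molecules become one; each reaction energy is the difference between the separate, relaxed molecules of the two sides: what the product side has, less what the reactant side has. In electronic energy the reaction energy is -71.2 kcal/mol, with zero-point energy -66.5 kcal/mol: this step's correction comes to +4.7 kcal/mol. The correction is a change in zero-point energy, the energy that every vibration keeps even at absolute zero: where two molecules join, part of their translation and rotation turns into new vibrations, which add to the product side's zero-point energy. For the 22,029 computed steps of whatever class in which two molecules become one, the largest with 28 non-hydrogen atoms, around a median of +4.5 kcal/mol, four in five of the corrections lie from +3.4 kcal/mol to +5.6 kcal/mol; where no class is known, add 4.5 kcal/mol to the electronic reaction energy and keep a margin of 1.1 kcal/mol. That margin comes from the classes counted, most of them cycloadditions, and holds less often outside them. Within the class, over 324 counted steps, the correction has its median at +5.7 kcal/mol; +4.5 kcal/mol to +6.3 kcal/mol holds four of five; this step's own correction lies inside that range. For a further step of the class: add 5.7 kcal/mol to its electronic reaction energy to obtain the one with zero-point energy; margin 1.2 kcal/mol, that range's farthest reach from its median; the two margins come from how far the corrections scatter; the error of the level itself is in neither. On this step, by the count of molecules alone, -71.2 kcal/mol plus 4.5 kcal/mol gives -66.7 kcal/mol, 0.2 kcal/mol from the computed -66.5 kcal/mol: inside the count's margin of 1.1 kcal/mol. With the class known, -71.2 kcal/mol plus 5.7 kcal/mol comes to -65.5 kcal/mol, which leaves 1.0 kcal/mol to the computed -66.5 kcal/mol, inside the class's margin of 1.2 kcal/mol; on this step the rule by the count of molecules is the closer of the two.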